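`CCC[N-:2]/[N+:7](C)=[N:6]/C.Cl[C:9]#[CH:3]>>CCC[N:2]1[N:7](C)[N:6](C)[C:9](Cl)=[CH:3]1`

`C/[N:6]=[N+:7](\C)[N-:2]c1ccccc1.Cl[C:9]#[CH:3]>>C[N:6]1[N:7](C)[N:2](c2ccccc2)[CH:3]=[C:9]1Cl`

Read from left to right, both reactions drawn here are of one class: each is a 1,3-dipolar cycloaddition of an azimine to an alkyne.

In the propyl member and the phenyl member alike, the alkyne is chloroacetylene, with chlorine on C9 and hydrogen on C3, and the azimine is an open chain of three nitrogen atoms in the sequence N2, N7, N6. N7 carries a methyl group and a formal positive charge, N6 carries a methyl group and a double bond to N7, and N2 carries a formal negative charge. Two bonds form, N6-C9 and N2-C3, which join the ends of the chain to the ends of the alkyne, and no bond is drawn as breaking. N6-N7 drops to a single bond, and C9-C3, drawn triple in the alkyne, stands as a double bond in the product. The one group that is changed is the substituent on N2: a propyl group in the propyl member, a phenyl group in the phenyl member. It sits directly on a reacting atom, one that gains a bond. Each product is a neutral ring of five atoms, N2, N7, N6, C9 and C3, which keeps both methyl groups and the chlorine and bears the propyl or the phenyl group on N2.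

The zero of both barriers is the separated molecules; every barrier below is an electronic energy in the gas phase; both levels use one set of geometries, optimised at B3LYP-D3(BJ)/def2-SVP; gaps of 1.0 kcal/mol or less are left uncalled.

At B3LYP-D3(BJ)/def2-SVP the barrier is 12.4 kcal/mol for the propyl member and 11.4 kcal/mol for the phenyl member: the two lie 1.0 kcal/mol apart, too close to call.

At ωB97M-V/def2-TZVP the calculation gives 16.7 kcal/mol for the propyl member and 15.2 kcal/mol for the phenyl member: the phenyl member has the lower barrier, by 1.5 kcal/mol.

Going from B3LYP-D3(BJ)/def2-SVP to ωB97M-V/def2-TZVP, the barrier of the propyl member moves by +4.3 kcal/mol, that of the phenyl member by +3.8 kcal/mol; the gap, the phenyl member's barrier less the propyl member's, goes from -1.0 kcal/mol to -1.5 kcal/mol: a move of 0.5 kcal/mol.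

For the 354 pairs counted in this class, which 297 reactions make up, by size, the median move is 6.0 kcal/mol for a barrier and 0.5 kcal/mol for a gap, and eight gaps of ten move by 1.6 kcal/mol or less; 213 of the pairs have a gap that is called at B3LYP-D3(BJ)/def2-SVP: at ωB97M-V/def2-TZVP the order is kept in 187 of these, turned round in 1 and too close to call in 25; this pair is one of those counted.

Where a further pair of the class comes in, the gap at B3LYP-D3(BJ)/def2-SVP stands for the gap at ωB97M-V/def2-TZVP, give or take 1.6 kcal/mol in eight cases of ten; a barrier by itself moves by 6.0 kcal/mol in the median, at least twice as far as a gap (0.5 kcal/mol); none of these numbers says how accurate either level is.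

With 0.5 kcal/mol, the move of this pair's gap lies within the allowance of 1.6 kcal/mol; and an order that cannot be called at B3LYP-D3(BJ)/def2-SVP is called at ωB97M-V/def2-TZVP: the lower barrier is the phenyl member's.

How often such an estimate holds was counted on some computed cases of the class; for further cases it may hold less often.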